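In `CC[c:1]1o[cH:3][cH:9][cH:2]1` the ring carbon C1 carries an ethyl group, and C3, on the other side of the ring oxygen, carries a hydrogen; C2 and C9 lie between them. In `c1cc(C[CH:7]=[O:6])co1` the aldehyde carbon C7, double-bonded to O6, carries a hydrogen and a methylene link to a second furan ring. The two carbons next to the ring oxygen, C1 and C3, are the sites that can take up the two ends of the aldehyde group, and this opens a fork.

The exo ortho path, `CC[c:1]1o[cH:3][cH:9][cH:2]1.c1cc(C[CH:7]=[O:6])co1>>CC[C@:1]12O[C@H:3]([CH:9]=[CH:2]1)[O:6][C@H:7]2Cc1ccoc1`, forms C1-C7 and C3-O6. The exo meta path, `CC[c:1]1o[cH:3][cH:9][cH:2]1.c1cc(C[CH:7]=[O:6])co1>>CC[C@@:1]12O[C@@H:3]([CH:9]=[CH:2]1)[C@H:7](Cc1ccoc1)[O:6]2`, forms C3-C7 and C1-O6. Both ortho paths make the first pair of bonds and both meta paths make the second pair; exo and endo name the two shapes of the transition state within each pair. In every product the ring oxygen bridges C1 and C3, C2-C9 rises to a double bond, and C1-C2, C9-C3 and C7-O6 each drop to a single bond.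

The forecaster reasoned that the ethyl group would decide the regiochemistry. It reasoned that an alkyl group on C1 would enlarge the orbital coefficient at the opposite end, C3, and that the aldehyde would have its largest acceptor coefficient on C7. The best orbital match should then pair C3 with C7 and C1 with O6. The forecaster expected that the ortho paths would lie clearly above the meta paths. It argued that the aldehyde would offer no conjugating group to the diene, and that the substituent on C7 would be better placed exo. The forecaster expected that exo would lie a little below endo in each regiochemical pair. The exo meta path should then come lowest and the endo ortho path highest.

Unless something else is named, barriers are counted from the separated molecules and given in electronic energy, in the gas phase, at ωB97M-V/def2-TZVP//B3LYP-D3(BJ)/def2-SVP. The blind forecast that the barriers would rise in the order the exo meta path, the endo meta path, the exo ortho path and the endo ortho path does not hold: in rising order of the barrier in electronic energy above the separated molecules at ωB97M-V/def2-TZVP//B3LYP-D3(BJ)/def2-SVP in the gas phase: the endo meta path, 20.5 kcal/mol, and the exo meta path, 20.9 kcal/mol, about the same; the endo ortho path, 24.2 kcal/mol; the exo ortho path, 25.3 kcal/mol.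

At the saddle point the reacting atoms form a ring of six atoms on each of the four paths. The bond orders are of Wiberg's kind, in the IAO basis and the charges are IAO charges, at B3LYP-D3(BJ)/def2-SVP. The transition state is central in all four paths. How far have the two new bonds come on each path? The exo ortho path shows C1-C7 at 1.91 Å and C3-O6 at 2.00 Å at the transition state of the exo ortho path. The exo meta path has C3-C7 at 1.86 Å and C1-O6 at 2.04 Å at the transition state of the exo meta path, and C3-C7 is further along than C1-O6 at the transition state of the exo meta path. The endo meta path has C3-C7 at 1.85 Å and C1-O6 at 2.03 Å at the transition state of the endo meta path, and C3-C7 is further along than C1-O6 at the transition state of the endo meta path. The endo ortho path comes to C1-C7 at 1.87 Å and C3-O6 at 2.01 Å at the transition state of the endo ortho path, and at the transition state of the endo ortho path, C3-O6 is less advanced than C1-C7.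

What do the charges on the two furan carbons look like? The exo ortho path carries a charge of 0.17 e on C1 at the transition state of the exo ortho path and a charge of 0.18 e on C3. The exo meta path carries a charge of 0.32 e on C1 at the transition state of the exo meta path and a charge of 0.03 e on C3. On the aldehyde side, the exo ortho path has a charge of 0.13 e on C7 at the transition state of the exo ortho path and a charge of -0.50 e on O6. The exo meta path has a charge of 0.14 e on C7 at the transition state of the exo meta path and a charge of -0.51 e on O6.

How do the barriers compare, pair by pair? Within the meta pair, the barrier in electronic energy above the separated molecules at ωB97M-V/def2-TZVP//B3LYP-D3(BJ)/def2-SVP in the gas phase of the endo meta path and that of the exo meta path lie 0.4 kcal/mol apart, which counts as about the same. The endo meta path and the exo meta path lie too close to name a winner. Across the regiochemistry, for two paths of endo shape, the barrier in electronic energy above the separated molecules at ωB97M-V/def2-TZVP//B3LYP-D3(BJ)/def2-SVP in the gas phase of the endo meta path lies 3.7 kcal/mol below that of the endo ortho path. Across both regiochemistry and shape, the barrier in electronic energy above the separated molecules at ωB97M-V/def2-TZVP//B3LYP-D3(BJ)/def2-SVP in the gas phase of the endo meta path lies 4.8 kcal/mol below that of the exo ortho path.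

Now the two sides of each reaction as relaxed molecules. In rising order of the reaction energy in electronic energy between the separate, relaxed molecules of the two sides at ωB97M-V/def2-TZVP//B3LYP-D3(BJ)/def2-SVP in the gas phase: the exo meta path, -2.5 kcal/mol, and the endo meta path, -1.6 kcal/mol, about the same; the endo ortho path, -0.4 kcal/mol, and the exo ortho path, 0.4 kcal/mol, about the same. Does the reaction energy go along with the barrier across the four paths? Among the four paths, in every pair that differs in both, the lower barrier in electronic energy above the separated molecules at ωB97M-V/def2-TZVP//B3LYP-D3(BJ)/def2-SVP in the gas phase goes with the lower reaction energy between the separate, relaxed molecules of the two sides; in one further pair the barrier differs though the reaction energy does not.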